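What can be said about the barrier of this rearrangement before anything is computed for the molecule itself? The drawings come first. The reactant `[H]/N=[C:9](\C)[N+:8](N)(N)[O-:3]` carries a quaternary, formally positive N8 that is bonded to the imine carbon C9, to two amino groups and to the formally negative O3. In the product `[H]/N=[C:9](\C)[O:3][N:8](N)N` the oxygen O3 stands between C9 and N8, and both formal charges are gone. Read off the two structures, C9-O3 forms and N8-C9 breaks, while O3 and N8 stay joined on both sides. The carbon thus moves from nitrogen to the neighbouring oxygen, and the three reacting atoms N8, C9 and O3 form a ring of three atoms at the transition state.

A molecule that has yet to be treated can be placed beside reactions that change the same bonds. What do the members share?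

What makes these reactions one class: C9-O3 forms, N8-C9 breaks, and N8-O3 changes its bond order; one reactant molecule; the RGD1 data set, computed anew at B3LYP-D3(BJ)/def2-SVP. Nothing else is shared by rule. The numbers of the class are counted over the 47 reactions of this class from the RGD1 data set that we have computed anew, each with a path of our own that joins its two ends.

How long are the two changing bonds at such saddle points? For the forming bond the collection spans a 10th-percentile C9-O3 length of 1.65 Å at the transition states of the class and a 90th-percentile C9-O3 length of 2.05 Å. For the breaking bond the statistics offer a 10th-percentile N8-C9 length of 1.53 Å. From these distributions a length can be proposed for the present case. For the forming bond, the class card's estimate of 1.71 Å for C9-O3 at the transition state, made without this reaction, came out 0.07 Å too long. For the breaking bond, the class card's estimate of 1.59 Å for N8-C9 at the transition state, made without this reaction, came out 0.01 Å too short. The optimised saddle point of this reaction itself has 1.64 Å for C9-O3 and 1.60 Å for N8-C9 at the transition state. As to its place along the path, the saddle point is early.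

Only now do the energies enter, and they need a convention: barriers are counted from the minimum at the reactant end of the path; unless something else is named they are given in electronic energy, in the gas phase, at ωB97M-V/def2-TZVP//B3LYP-D3(BJ)/def2-SVP. The anchor is a statistic of the collection, which has a median barrier of the class of 27.2 kcal/mol in electronic energy above the minimum at the reactant end of the path. Its companion on the product side is a median reaction energy of the class of -24.0 kcal/mol in electronic energy. How near does a number taken from the class come for one molecule? In the present case, the class card's estimate of 27.5 kcal/mol for the barrier in electronic energy above the minimum at the reactant end of the path at ωB97M-V/def2-TZVP//B3LYP-D3(BJ)/def2-SVP in the gas phase, made without this reaction, came out 4.1 kcal/mol too high. This single miss is to be read next to the card's own performance, which is a mean absolute error of 8.0 kcal/mol for the card's own estimate of the barrier in electronic energy (the median of the other members), each member left out in turn. A second count describes the same test: for 15% of the members the left-out estimate lies within two kcal/mol of the calculated barrier. These two figures describe the card over the reactions it counts; the origin of the miss for one molecule is a separate and open question.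

What, finally, does the treatment of the molecule itself yield? For the step from reactant to rearranged product the result is a barrier of 23.4 kcal/mol in electronic energy above the minimum at the reactant end of the path at ωB97M-V/def2-TZVP//B3LYP-D3(BJ)/def2-SVP in the gas phase. Between the two ends of the same path lies a reaction energy of -17.9 kcal/mol in electronic energy between the minima at the two ends of the path at ωB97M-V/def2-TZVP//B3LYP-D3(BJ)/def2-SVP in the gas phase.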